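Question: which bonds change between which atoms in the step `CC(=O)c1ccc([C:1](=O)[O:5]/[CH:7]=[N:2]/C)cc1>>CC(=O)c1ccc([C:1](=O)[N:2](C)[CH:7]=[O:5])cc1`, and what barrier does the calculation give for it?

C1 is a carbonyl carbon: it bears a doubly bonded oxygen, a benzene ring and O5. The ring carries an acetyl group para to C1. O5 links C1 to C7, a carbon with one hydrogen that stands in a double bond to N2, and N2 bears a methyl group. O5 and C7 therefore lie between C1 and N2 along the chain C1, O5, C7, N2 of the reactant `C/N=C/OC(=O)c1ccc(C(C)=O)cc1`.

As drawn, from left to right, this step is a Mumm rearrangement.

Four bonds change, all of them within that chain or across its two ends. N2-C1 forms and joins the two ends of the chain. O5-C1 breaks, and the acyl carbon C1 parts from the oxygen that held it in the reactant. The other two changes are changes of order at C7: C7-O5 rises to a double bond, and C7-N2 drops to a single bond. The doubly bonded oxygen on C1, the benzene ring and its acetyl group stand on both sides of the reaction as drawn, as do the methyl group on N2 and the hydrogen on C7.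

In the product `CC(=O)c1ccc([C:1](=O)[N:2](C)[CH:7]=[O:5])cc1`, N2 bears three carbon partners: the methyl group, the carbonyl carbon C1 and C7. C7 now bears a hydrogen and O5 as its carbonyl oxygen, and two carbonyl groups thus stand on one nitrogen.

The geometries come from B3LYP-D3(BJ)/def2-SVP; the barriers, electronic energies in the gas phase, count from the reactant at its lowest located minimum. Between B3LYP-D3(BJ)/def2-SVP and B3LYP-D3(BJ)/def2-TZVP this step's barrier moves by -0.6 kcal/mol: from 22.4 kcal/mol to 21.8 kcal/mol. Of its class 52 steps are computed alike: for them that move has a median of 0.0 kcal/mol, and eight of ten lie between -0.5 kcal/mol and +0.5 kcal/mol: this step lies under the lower end of that span. Between B3LYP-D3(BJ)/def2-SVP and B3LYP-D3(BJ)/def2-TZVP the class's median move is small, 0.0 kcal/mol: on a next step of this class computed alike it is the allowance that counts: 0.5 kcal/mol around the barrier at B3LYP-D3(BJ)/def2-SVP with the median added, as in eight of ten or more of these steps. On this step itself 22.4 kcal/mol with the median added gives 22.4 kcal/mol, 0.6 kcal/mol from the 21.8 kcal/mol at B3LYP-D3(BJ)/def2-TZVP: outside that allowance; without the median added the miss is 0.6 kcal/mol; this step is one of the 52 steps counted.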